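Question: how does the isocyanide `[C-:2]#[N+:9][CH:7](F)F` turn into the nitrile `N#CC(F)F`, where on the path does the saddle point lie, and how high is it?

The bond C7-C2 forms and the bond C7-N9 breaks. With labels the reaction is `F[CH:7](F)[N+:9]#[C-:2]>>F[CH:7](F)[C:2]#[N:9]`. In the reactant `F[CH:7](F)[N+:9]#[C-:2]` the carbon C7 carries two fluorine atoms and one hydrogen atom and is bonded to N9. N9 bears a formal positive charge and is drawn with a triple bond to the terminal carbon C2, which bears a formal negative charge. In the product `F[CH:7](F)[C:2]#[N:9]` the same carbon C7, with the same three substituents, is bonded to C2, and N9 has become the terminal atom; the formal charges are gone. The two-atom unit of C2 and N9 stays joined on both sides of the arrow, so the difluoromethyl group moves from one end of that unit to the other within a single molecule.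

Three things are open. What do the two bonds at C7 look like at points along the path? Where does the transition state lie? How high is the barrier?

Two conventions come in here: bond orders are Wiberg bond orders in the IAO basis and charges are IAO charges, and energies are given in electronic energy at B3LYP-D3(BJ)/def2-SVP in the gas phase, unless something else is named, and a barrier is counted from the minimum at the reactant end of the path.

As for the shape of the route, the path has a single stage. The thing to look at on the way up is C7 and its distances to its two possible partners, N9 and C2. The calculation finds that at 25% of the stretch of the path in which the bonds change the electronic energy at B3LYP-D3(BJ)/def2-SVP in the gas phase is 29.9 kcal/mol above the minimum at the reactant end of the path, with C7-C2 at 2.03 Å (bond order 0.17), C7-N9 at 1.56 Å (0.80).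

How far along does each of the two bonds reach the midpoint of its change? For the bond that is given up, C7-N9 reaches half of its change at 51% of the stretch of the path in which the bonds change. For the new bond, C7-C2 reaches half of its change at 62% of that stretch.

Where is the top? In the computed path the transition state comes at 61% of that stretch, and judged by how far the bond changes have come, the transition state is central. The same two distances at C7 are what to read there: at 61% of the stretch of the path in which the bonds change the electronic energy at B3LYP-D3(BJ)/def2-SVP in the gas phase is 49.2 kcal/mol above the minimum at the reactant end of the path, with C7-C2 at 1.85 Å (bond order 0.50), C7-N9 at 1.94 Å (0.38).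

The height of this saddle point is the answer to the third question. The path's own level yields a barrier in electronic energy above the minimum at the reactant end of the path at B3LYP-D3(BJ)/def2-SVP in the gas phase that comes to 49.2 kcal/mol. A single-point energy on the same geometries gives a barrier in electronic energy above the minimum at the reactant end of the path at ωB97M-V/def2-TZVP//B3LYP-D3(BJ)/def2-SVP in the gas phase that comes to 44.2 kcal/mol.

What remains is the far end of the stretch, where C7 is to be checked once again against both atoms of the two-atom unit. According to the optimised path, at 100% of the stretch of the path in which the bonds change the electronic energy at B3LYP-D3(BJ)/def2-SVP in the gas phase is 22.6 kcal/mol above the minimum at the reactant end of the path, with C7-C2 at 1.58 Å (bond order 0.92), C7-N9 at 2.24 Å (0.06).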